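Let us start with what is drawn on the board. One partner is `[CH2:4]=[CH:1][C:6](N)=[O:3]`: a terminal methylene C4 joined to C1, and C1 joined to the carbonyl carbon C6, which carries the oxygen O3 and an amino group. The other partner is `C/[CH:2]=[CH:5]\O`: C2 bears a methyl group, C5 bears a hydroxyl group, and a double bond joins them. The product is `C[CH:2]1[CH:5](O)[O:3][C:6]2(N)[CH2:4][CH:1]12`, a five-membered ring containing O3 fused to a three-membered carbon ring. We read the two sides against each other and go through the changes by name. C2-C1 forms between the partners. C5-O3 forms as well and completes the five-membered ring. C6-C4 forms inside the amide partner and makes the three-membered ring. Meanwhile C1-C4 drops to a single bond, C6-O3 drops to a single bond, and C5-C2 drops to a single bond. The reacting atoms make a ring of six at the transition state.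

What would one say from the structures alone? The forecaster reasoned that C2-C1 could form without severe distortion of either partner. It reasoned that the two ring closures should come only once that bond is partly made, so the path would show two discernible stages across a single transition state. The forecaster thought that the small ring and the bicyclic fusion are set up only near the end, so the transition state should look like the product and be late. The forecaster argued that closing the small ring and forming three bonds at once should make the barrier clearly exceed that of an ordinary cycloaddition.

Now we walk the path. Two conventions before any number: bond orders are Wiberg bond orders in the IAO basis, and what follows is electronic energy at B3LYP-D3(BJ)/def2-SVP in the gas phase wherever nothing else is named, with each barrier counted from the complex of the two partners.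

We look at the three forming contacts near the reactant end of the stretch. In the calculation, 2% into the stretch of the path in which the bonds change, the electronic energy at B3LYP-D3(BJ)/def2-SVP in the gas phase stands at 33.1 kcal/mol above the complex of the two partners; C2-C1 is 2.33 Å long (bond order 0.12), C6-C4 is 2.41 Å long (0.02), C5-O3 is 2.37 Å long (0.04).

Which of the three contacts moves when? C2-C1 is half changed at 31% of the stretch of the path in which the bonds change. For the oxygen contact, C5-O3 is half changed at 54% of that stretch, and for the small ring, C6-C4 is half changed at 65% of that stretch. On the sequence of the carbon-carbon bonds: the blind forecast that C2-C1 would change before C6-C4 along the path holds: along the path C2-C1 changes before C6-C4. The forecast that the path would run in two stages does not hold: along the path the bonds change in one stage.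

Where does the top of the profile sit in all this? We find that the transition state comes at 50% of the stretch of the path in which the bonds change. As to its character, the blind forecast that the transition state would be late does not hold: judged by how far the bond changes have come, the transition state is central.

How high is that top? The path's own profile has a barrier of 60.9 kcal/mol in electronic energy above the complex of the two partners at B3LYP-D3(BJ)/def2-SVP in the gas phase. A single-point energy on the same geometries yields a barrier of 61.6 kcal/mol in electronic energy above the complex of the two partners at ωB97M-V/def2-TZVP//B3LYP-D3(BJ)/def2-SVP in the gas phase. Concerning the height, the blind forecast of 42.0 kcal/mol for the barrier in electronic energy above the complex of the two partners at B3LYP-D3(BJ)/def2-SVP in the gas phase came out 18.9 kcal/mol too low.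

What remains is the product end, where we look at the same three bonds once more, and above all at the one that makes the three-membered ring. The computed path shows that 98% into the stretch of the path in which the bonds change, the electronic energy at B3LYP-D3(BJ)/def2-SVP in the gas phase stands at 25.4 kcal/mol above the complex of the two partners; C2-C1 is 1.51 Å long (bond order 0.98), C6-C4 is 1.70 Å long (0.85), C5-O3 is 1.44 Å long (0.93).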